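`Br[C:6]([CH:9]=[C:4]=[O:3])=[O:10].[CH:8]#[CH:7]>>Br[c:6]1[cH:9][c:4](=[O:3])[cH:7][cH:8][o:10]1`

`CC(=O)OC[C:6](=[O:10])[CH:9]=[C:4]=[O:3].[CH:8]#[CH:7]>>CC(=O)OC[c:6]1[o:10][cH:8][cH:7][c:4](=[O:3])[cH:9]1`

The two reactions shown share their class: either one, taken from left to right as drawn, is a [4+2] cycloaddition of an alpha-oxoketene with an alkyne to a 4H-pyran-4-one.

The single change between the two: the group on C6 is a bromine atom in the bromo member and an acetoxymethyl group in the acetoxymethyl member. The left-hand side of each reaction holds two molecules, the alpha-oxoketene and the alkyne. In the alpha-oxoketene, C6 bears O10 as a carbonyl oxygen and is bonded to C9, and C9 is bonded to C4, which bears O3. The alkyne is C7 and C8. The right-hand side of each reaction holds one molecule with a six-membered ring of five carbons and one oxygen. Two bonds are new there: O10-C8 and C4-C7. The ring runs O10, C6, C9, C4, C7, C8. No bonded pair of atoms comes apart. C6-C9, single on the left, is double on the right. O10-C6 and C9-C4, double on the left, are single on the right. C8-C7, triple on the left, is double on the right. The changed group sits on C6 on both sides, an atom whose bonds change, and C6 is next to O10, one end of a new bond. In the acetoxymethyl member, a methylene carbon joins C6, and the acetate part stands beyond it.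

Both reaction energies are defined alike: the difference between the separate, relaxed molecules of the two sides, with the left-hand side subtracted; at neither level is a structure relaxed again: reactants and products stand as optimised at B3LYP-D3(BJ)/def2-SVP; the reaction energies compared are electronic ones, for the gas phase; which member has the lower, that is the more negative, reaction energy is said only for differences above 1.0 kcal/mol.

The reaction energies at B3LYP-D3(BJ)/def2-SVP are -51.6 kcal/mol (the bromo member) and -61.4 kcal/mol (the acetoxymethyl member); the two differ by 9.8 kcal/mol, with the acetoxymethyl member the lower.

For the reaction energy at ωB97M-V/def2-TZVP the calculation returns -47.0 kcal/mol for the bromo member and -56.4 kcal/mol for the acetoxymethyl member; the acetoxymethyl member's reaction energy is the lower of the two, by 9.4 kcal/mol.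

Run the acetoxymethyl member's reaction forwards and the bromo member's backwards, on paper: the energy of that exchange is the acetoxymethyl member's reaction energy less the bromo member's.

From B3LYP-D3(BJ)/def2-SVP to ωB97M-V/def2-TZVP, +4.6 kcal/mol is the shift of the bromo member's reaction energy and +5.0 kcal/mol that of the acetoxymethyl member's; that takes the difference from -9.8 kcal/mol to -9.4 kcal/mol: a change of 0.4 kcal/mol.

For this class the count runs over 335 pairs, which draw on 231 reactions: 0.6 kcal/mol is the median size of a difference's change, 6.0 kcal/mol that of a reaction energy's shift; in eight pairs out of ten the change is 1.4 kcal/mol or less; a lower member is named at B3LYP-D3(BJ)/def2-SVP in 218 pairs; at ωB97M-V/def2-TZVP that member stays lower in 195, gives way in none, and the call is too close in 23; this pair is one of the pairs counted for the class.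

For a pair of the class that was not counted, the difference at B3LYP-D3(BJ)/def2-SVP is kept as the estimate at ωB97M-V/def2-TZVP, with 1.4 kcal/mol either way covering eight cases out of ten; the ranking is kept in 195 of 218 ranked pairs; one reaction energy alone shifts by 6.0 kcal/mol in the median, at least double the 0.6 kcal/mol of a difference; the accuracy of either level is not what these counts test.

Carried over unchanged, this pair's difference would be off by 0.4 kcal/mol, within the 1.4 kcal/mol allowed; and the acetoxymethyl member keeps the lower reaction energy from B3LYP-D3(BJ)/def2-SVP to ωB97M-V/def2-TZVP.

How often such an estimate holds was counted on some computed cases of the class; for further cases it may hold less often.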